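Which groups sit on the reacting atoms in `C[S@:7](=O)[O:6][CH2:4][C:8]([N+](=O)[O-])=[CH2:5]>>C[S@@:7](=O)([CH2:5][C:8]([N+](=O)[O-])=[CH2:4])=[O:6]`? C8 bears the nitro group and stands between two carbons: the methylene C4, which carries O6, and the terminal methylene C5, joined to C8 by the double bond. S7 bears a methyl group and a doubly bonded oxygen, and its single bond to O6 ties the sulfur to the allyl chain. As drawn, from left to right, this step is a [2,3] rearrangement of an allyl sulfinate to an allyl sulfone.

What is each molecule? The reactant is an ester, with O6 linking the sulfinyl sulfur S7 to C4. The product is a sulfone: S7 is bonded directly to C5 and carries the methyl group and two doubly bonded oxygens, one of them O6. C4 is the terminal methylene of the product.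

Which bonds change? C5-S7 forms and C4-O6 breaks. O6-S7 rises to a double bond. C8-C4 rises to a double bond, and C5-C8 drops to a single bond.

What do the reacting atoms form at the saddle point? S7, O6, C4, C8 and C5 form a ring of five atoms.

Barriers are told in electronic energy, at B3LYP-D3(BJ)/def2-SVP; nothing was optimised in a solvent model: the gas-phase geometries are kept, and the energy in such a model is computed on them as they are; a barrier is counted from the reactant at its lowest located minimum. This step has a barrier of 32.1 kcal/mol in the gas phase and one of 30.3 kcal/mol in a conductor-like polarizable continuum model of toluene: the change of medium shifts the barrier by -1.8 kcal/mol. Taking the 96 counted steps of the class together, this change of medium moves the barrier by -1.7 kcal/mol in the median; -2.4 kcal/mol to -1.4 kcal/mol covers eight of ten steps; this step, itself counted, lies within that span. With a further step of the class in view, its barrier in the gas phase less 1.7 kcal/mol stands for the one in the conductor-like model of toluene; the margin that goes with the estimate is 0.7 kcal/mol (so far does the span reach from its median); that margin is on the change of medium alone. For the step at hand, 32.1 kcal/mol less 1.7 kcal/mol gives 30.4 kcal/mol; the barrier computed in the conductor-like model of toluene is 30.3 kcal/mol, a distance of 0.1 kcal/mol, inside the margin; the barrier in the gas phase, left as it is, lies 1.8 kcal/mol from the value computed in the conductor-like model of toluene.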